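Student: When somebody quotes the barrier for this ring opening, which number is meant?

Tutor: Start with the molecule as drawn, `O=[C:4]1[CH2:8][CH2:2][N:9]1c1ccccc1F`. It holds a four-membered ring made of C4, C8, C2 and N9. C4 carries the carbonyl oxygen, C8 and C2 are methylene groups, and N9 bears a phenyl ring with a fluorine next to the point of attachment. To reach `O=[C:4]=[N:9]c1ccccc1F` and `[CH2:8]=[CH2:2]`, C8-C4 breaks and C2-N9 breaks. C8-C2 rises to a double bond, and N9-C4 rises to a double bond as well.

A forecaster who saw only the structures reasoned that a planar cleavage of this kind would be disfavoured by orbital symmetry. It reasoned that the saddle point should therefore twist or become uneven, and that the aryl group on nitrogen should take up charge and help. The forecaster judged that giving up two single bonds through a distorted geometry should still be costly. For the reaction energy, the forecaster thought that the two new pi bonds and the opening of the small ring would not quite repay the two single bonds and the amide stabilisation.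

Before any number, the convention: energies are given in electronic energy at ωB97M-V/def2-TZVP//B3LYP-D3(BJ)/def2-SVP in the gas phase, unless something else is named, and a barrier is counted from the reactant at its lowest located minimum. For the climb to the saddle point the calculation finds a 59.6 kcal/mol barrier in electronic energy above the reactant at its lowest located minimum at ωB97M-V/def2-TZVP//B3LYP-D3(BJ)/def2-SVP in the gas phase. On that height, the blind forecast of 45.0 kcal/mol for the barrier in electronic energy above the reactant at its lowest located minimum at ωB97M-V/def2-TZVP//B3LYP-D3(BJ)/def2-SVP in the gas phase was 14.6 kcal/mol too low. Across the whole step the two sides are separated by a reaction energy of 18.7 kcal/mol in electronic energy between the separate, relaxed molecules of the two sides at ωB97M-V/def2-TZVP//B3LYP-D3(BJ)/def2-SVP in the gas phase. The blind forecast of 8.0 kcal/mol for the reaction energy in electronic energy between the separate, relaxed molecules of the two sides at ωB97M-V/def2-TZVP//B3LYP-D3(BJ)/def2-SVP in the gas phase was 10.7 kcal/mol too low.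

Now keep the same saddle point and change only the kind of energy. With the vibrational ground level included, one has a 56.1 kcal/mol barrier in electronic energy with zero-point energy above the reactant at its lowest located minimum at ωB97M-V/def2-TZVP//B3LYP-D3(BJ)/def2-SVP in the gas phase. The thermal terms come next, giving a 56.7 kcal/mol barrier in enthalpy above the reactant at its lowest located minimum at ωB97M-V/def2-TZVP//B3LYP-D3(BJ)/def2-SVP in the gas phase. With the entropy term, going from electronic energy to free energy (harmonic, 1 atm) at B3LYP-D3(BJ)/def2-SVP in the gas phase lowers the barrier, counted from the reactant at its lowest located minimum, by 4.7 kcal/mol. Treating the soft vibrations with more care leaves a 55.4 kcal/mol barrier in free energy (low modes after Grimme, 1 atm) above the reactant at its lowest located minimum at ωB97M-V/def2-TZVP//B3LYP-D3(BJ)/def2-SVP in the gas phase. The standard state of a free energy for dissolved species fixes every species at a reference concentration of one mole per litre in place of a reference pressure. In that convention the tutor's final entry is a 55.4 kcal/mol barrier in free energy (low modes after Grimme, 1 M) above the reactant at its lowest located minimum at ωB97M-V/def2-TZVP//B3LYP-D3(BJ)/def2-SVP in the gas phase.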